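What could the forecaster see, and what not? It saw the structures, the bonds that change, the level and the medium; it saw no number of the calculation. The step as drawn is `CC(=O)N(C)[C@H]1C[C@H:1]2[N:9]=[N:5][C@@H:4]1[CH:6]=[N:8]2>>CC(=O)N(C)[C@H]1C[CH:1]=[N:8][CH:6]=[CH:4]1.[N:5]#[N:9]`. The step drawn here, read from left to right, is a retro-Diels-Alder loss of dinitrogen from the bridged adduct of an azine and an alkene or allene.

What does the drawing itself offer? In the reactant, C1 and C4 are the bridgeheads. Three bridges of two atoms each join them: N9 with N5, N8 with C6, and a methylene with the ring carbon that carries the amide group. Bonds C4-N5 and N9-C1 break, N5-N9 rises to a triple bond, and dinitrogen leaves. C1-N8 rises to a double bond, C4-C6 rises to a double bond, and N8-C6 drops to a single bond. A six-membered ring with one nitrogen remains. All of that can be read off the structures. What cannot be read off is the price of the step, the length of the two breaking bonds at the saddle point, and the place of that point on the path.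

The forecaster reasoned that dinitrogen is an exceptionally stable fragment. It reasoned that the driving force should therefore be very large. It judged that so strong an extrusion should have a transition state resembling the reactant. That early transition state would keep C4-N5 and N9-C1 only moderately stretched. The forecaster argued that the developing diene should stabilise the transition state. It thought that carbon-nitrogen bonds to an azo group should be intrinsically weak, and it concluded that both points should keep the barrier down.

Each of these claims needs a number. How high is the climb out of the bicycle? Unless something else is named, barriers are counted from the reactant at its lowest located minimum and given in electronic energy with zero-point energy, in the gas phase, at B3LYP-D3(BJ)/def2-SVP. The calculation arrives at a barrier that comes to 7.2 kcal/mol in electronic energy with zero-point energy above the reactant at its lowest located minimum at B3LYP-D3(BJ)/def2-SVP in the gas phase. The blind forecast of 18.0 kcal/mol for the barrier in electronic energy with zero-point energy above the reactant at its lowest located minimum at B3LYP-D3(BJ)/def2-SVP in the gas phase came out 10.8 kcal/mol too high.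

Is that point a genuine saddle, and is there any stop on the way? The optimised structure has a single imaginary frequency of 519i cm-1. The path has a single stage. What lies at the end of the path? Across the whole step comes a reaction energy of -36.5 kcal/mol in electronic energy with zero-point energy between the separate, relaxed molecules of the two sides at B3LYP-D3(BJ)/def2-SVP in the gas phase.

Now the geometry, one bond at a time. Take C4-N5, the bond from the bridgehead beside C6. The computed path has C4-N5 measuring 1.50 Å at the reactant end of the path and C4-N5 measuring 1.87 Å at the transition state. The forecast of 2.15 Å for C4-N5 came out 0.28 Å too long. The same question goes to N9-C1, the bond from the bridgehead beside N8. Here the path has N9-C1 measuring 1.50 Å at the reactant end of the path and N9-C1 measuring 1.82 Å at the transition state. The forecast of 2.25 Å for N9-C1 came out 0.43 Å too long. Set side by side, N9-C1 at the transition state, 1.82 Å, is shorter than C4-N5, 1.87 Å.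

Two lengths leave open what the rest of the cage is doing. A second measure has to come in. Charges are IAO charges and bond orders are Wiberg bond orders in the IAO basis. At the saddle point the calculation finds a C4-N5 bond order of 0.55 at the transition state and an N9-C1 bond order of 0.56. Between the two departing nitrogen atoms stands an N5-N9 bond order of 2.35. Inside the ring that stays there are a C4-C6 bond order of 1.26, a C1-N8 bond order of 1.29 and an N8-C6 bond order of 1.56.

How do the two breaking bonds move relative to each other? Along the path C4-N5 and N9-C1 change together, with a synchronicity of 0.97 at the transition state. At the transition state, C4-N5 and N9-C1 are about equally far along. Which bond carries the motion over the saddle? Of the stretching of the two breaking bonds in the imaginary mode, C4-N5 makes up 53%.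

Where on the path does that leave the saddle point? C4-N5 has made 42% of its change in bond order at the transition state, and N9-C1 has made 40% of its change in bond order. The two breaking bonds have made 41% of their change in bond order on average. The blind forecast that the transition state would be early does not hold: the saddle point is central.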